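Here are the bonds to be made and broken, on their named atoms: `C=[CH:4]C.[H]/N=[C:6](/C)[N:8](C)C>>C[NH:8]C.[H]/N=[C:6](/C)[C:4](=C)C`. What changes in this step is this: a carbon-carbon bond forms, a hydrogen-nitrogen bond forms, a carbon-hydrogen bond breaks and a carbon-nitrogen bond breaks; the class of this step holds steps that start from two molecules, taken from a public data set and computed anew, that share one pattern of such changes with it. The sorting looks at the changing bonds and at which of them share an atom, at nothing beyond in the molecules; the members hold up to 10 non-hydrogen atoms.

Which bonds are they, by label? C6-C4 forms and N8-H4 forms; C4-H4 breaks and N8-C6 breaks. Now, what are you starting from? One molecule is propene. Its C4 is the inner carbon of the alkene, and it carries a methyl group, a double bond to the methylene end, and H4. You will notice that H4 is the one hydrogen on that inner carbon. The other molecule is an amidine. Its C6 carries a methyl group, a double bond to a nitrogen that bears one hydrogen, and a single bond to N8. And what sits on N8? Two methyl groups, and as drawn this nitrogen has no hydrogen of its own. Where do the reacting atoms meet? At the saddle point, C4, H4, N8 and C6 form a ring of four atoms. What do you have at the end? You have two new molecules: dimethylamine, whose N8 now bears the former H4, and an imine whose C6 now bears C4.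

Barriers from the separated molecules, in electronic energy, in the gas phase, on geometries optimised at B3LYP-D3(BJ)/def2-SVP. This step's barrier is 75.3 kcal/mol at M06-2X/def2-TZVP and 75.4 kcal/mol at ωB97M-V/def2-TZVP: it moves by +0.1 kcal/mol. Its class, 130 steps computed alike, has a median of 0.0 kcal/mol for that change, with eight of ten from -0.9 kcal/mol to +0.5 kcal/mol: this step lies inside that span. A small median move, 0.0 kcal/mol: the allowance is what to mind; the barrier at ωB97M-V/def2-TZVP of a next step computed alike is estimated by its barrier at M06-2X/def2-TZVP with the class's median added, give or take 0.9 kcal/mol: eight of ten or more of the counted steps lay inside. If nothing is added, this step's barrier at M06-2X/def2-TZVP is 0.1 kcal/mol off the one at ωB97M-V/def2-TZVP; once the median is added the distance is 0.1 kcal/mol (the sum: 75.3 kcal/mol): within the allowance. The 130 steps counted include this step.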